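`ON[NH:6][CH2:1][O:2][CH3:5]`

Which bonds get made and broken among C1, O2, C5 and N6 in `ON[NH:6][CH2:1][O:2][CH3:5]>>[O:2]=[CH2:1].ON[NH:6][CH3:5]`? A class here gathers steps in which the same bonds change; in this step a carbon-nitrogen bond forms, a carbon-nitrogen bond breaks, a carbon-oxygen bond breaks and a carbon-oxygen single bond becomes a double bond; its fellow members are steps that start from one molecule, from two public data sets, recomputed here. For the class it counts which bonds change and which of them share an atom, nothing else in the molecule; no member has more than 10 non-hydrogen atoms.

The reactant `[CH3:5][O:2][CH2:1][NH:6]NO` is one open chain of six non-hydrogen atoms. At one end a hydroxy group stands on an unlabelled nitrogen, and that nitrogen is bonded to N6. N6 carries one hydrogen and is bonded to the methylene carbon C1. C1 carries two hydrogens and is bonded to the ether oxygen O2, which links it to the methyl carbon C5 at the other end of the chain. Nothing in the drawing bears a formal charge. One molecule goes in, and two come out.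

C5-O2 breaks and C5-N6 forms, which hands the methyl group from O2 to N6. C1-N6 breaks, and that cuts the chain between those two atoms. C1-O2 rises to a double bond. At the saddle point, C1, O2, C5 and N6 form a ring of four atoms. The new double bond makes formaldehyde, `C=O`. The other product is `[CH3:5][NH:6]NO`, whose N6 now bears the methyl group where the methylene carbon stood.

Counted from the minimum at the reactant end of the path: electronic energies, gas phase, geometries from B3LYP-D3(BJ)/def2-SVP throughout. From B3LYP-D3(BJ)/def2-SVP to ωB97M-V/def2-TZVP this step's barrier goes from 75.2 kcal/mol to 77.3 kcal/mol: by +2.1 kcal/mol. The class's own record, 128 steps computed alike: a median move of +1.0 kcal/mol, eight of ten from -1.4 kcal/mol to +4.9 kcal/mol: this step lies inside that span. Here the allowance outweighs the class's median move, +1.0 kcal/mol; the barrier at ωB97M-V/def2-TZVP of a next step computed alike is estimated by its barrier at B3LYP-D3(BJ)/def2-SVP with the class's median added, give or take 3.9 kcal/mol: it held in eight of ten or more of these steps. This step's own barriers, 75.2 kcal/mol at B3LYP-D3(BJ)/def2-SVP and 77.3 kcal/mol at ωB97M-V/def2-TZVP, differ by 2.1 kcal/mol; the sum with the median, 76.2 kcal/mol, is 1.1 kcal/mol off, within the allowance. This step is one of the 128 steps counted.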